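`c1cc[c:9]([O:5][C:8](c2ccncc2)=[S:7])cc1`

The bonds to be made and broken are C9-S7, which has to form, and C9-O5, which has to break, in the reaction `c1cc[c:9]([O:5][C:8](c2ccncc2)=[S:7])cc1>>c1cc[c:9]([S:7][C:8](c2ccncc2)=[O:5])cc1`. As drawn, from left to right, this step is a 1,3 shift of an aryl group from oxygen to sulfur in O-aryl thiono compounds. The drawn reactant, `[S:7]=[C:8]([O:5][c:9]1ccccc1)c1ccncc1`, carries a phenyl ring whose carbon C9 is bonded to O5. O5 is bonded in turn to C8, and C8 carries S7 and a pyridine ring, attached through the carbon opposite the ring nitrogen. On this side O5 has two single bonds, to C9 and to C8, while S7 is tied to C8 alone, by a double bond. The drawn product, `[O:5]=[C:8]([S:7][c:9]1ccccc1)c1ccncc1`, has these roles exchanged: S7 has two single bonds, to C9 and to C8, while O5 is tied to C8 alone, by a double bond. Reactant and product contain the same atoms, and no group enters or leaves. The pyridine ring stays on C8 on both sides of the arrow and the phenyl ring stays whole, so the group that moves is the phenyl ring, with C9 as the atom that changes partner. As drawn, O5-C8 rises to a double bond and C8-S7 drops to a single bond.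

The reaction can now be followed from the reactant end of the path to the product end. Here the level is B3LYP-D3(BJ)/def2-SVP in the gas phase, energies are told in electronic energy and a barrier is measured from the minimum at the reactant end of the path, save where something else is named. By bond order is meant the Wiberg bond order in the IAO basis. On C9 the bonds to watch are C9-S7 and C9-O5: the point at 1% of the stretch of the path in which the bonds change has an electronic energy at B3LYP-D3(BJ)/def2-SVP in the gas phase of 17.0 kcal/mol above the minimum at the reactant end of the path, with 2.60 Å for C9-S7 (bond order 0.06), 1.47 Å for C9-O5 (0.90). Where does the transition state lie? The transition state comes at 48% of the stretch of the path in which the bonds change. How high is the barrier? The calculation gives a barrier that comes to 42.6 kcal/mol above the minimum at the reactant end of the path, in electronic energy at B3LYP-D3(BJ)/def2-SVP in the gas phase. Beside it stands a barrier that comes to 44.2 kcal/mol above the minimum at the reactant end of the path, in electronic energy at ωB97M-V/def2-TZVP//B3LYP-D3(BJ)/def2-SVP in the gas phase. How far have C9-S7 and C9-O5 changed in bond order at the transition state? At the transition state the two forming and breaking bonds stand, on average, at 54% of their change in bond order; under 40% counts as early and over 60% as late, so it is central; the per cent of the stretch measures something else, the place on the way. The path has a single stage. Beyond the transition state, C9, S7 and O5 are again the atoms to look at: the point at 96% of the stretch of the path in which the bonds change has an electronic energy at B3LYP-D3(BJ)/def2-SVP in the gas phase of 16.8 kcal/mol above the minimum at the reactant end of the path, with 1.99 Å for C9-S7 (bond order 0.93), 2.27 Å for C9-O5 (0.04). The point at 96% of that stretch is not the path's end: its energy stands 25.8 kcal/mol above the minimum at the product end of the path. The calculation finds a -9.0 kcal/mol reaction energy between the minima at the two ends of the path, in electronic energy at B3LYP-D3(BJ)/def2-SVP in the gas phase.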